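I read the drawing. The two molecules are `CC(=O)[N-:7][N+:8](C)=[CH2:6]` and `C[C:9]#[C:3]C(F)F`. N7 carries the formal negative charge and an acetyl group. Its neighbour N8 carries the formal positive charge and a methyl group. N8 is double-bonded to C6, a methylene end. In the alkyne, C9 bears a methyl group and C3 bears a difluoromethyl group. Now I look at the other side of the arrow: `CC(=O)[N:7]1[N:8](C)[CH2:6][C:9](C)=[C:3]1C(F)F`. The product holds a five-membered ring.

I read off the changes. C6-C9 forms. N7-C3 forms. So the methylene end joins the alkyne carbon with the methyl group, and the nitrogen with the acetyl group joins the alkyne carbon with the difluoromethyl group. C6-N8 drops to a single bond. C9-C3 drops to a double bond.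

As drawn, from left to right, this step is a 1,3-dipolar cycloaddition of an azomethine imine to an alkyne.

Next I fix the structures. The saddle point and the minima on both sides were optimised at B3LYP-D3(BJ)/def2-SVP. Every other level I use is a single point on those structures. Three questions stay open. How high is the barrier at each level? Which way does each level shift it from the geometry's own level? What reaction energy does each level give?

Here the level is B3LYP-D3(BJ)/def2-SVP in the gas phase, energies are told in electronic energy and a barrier is measured from the complex of the two partners, save where something else is named.

I take the shifts one name at a time. I begin with the same functional and another basis set. Set against B3LYP-D3(BJ)/def2-SVP, B3LYP-D3(BJ)/def2-TZVP//B3LYP-D3(BJ)/def2-SVP raises the barrier, counted from the complex of the two partners, by 1.9 kcal/mol; both barriers are in electronic energy in the gas phase. Now I change the name of the functional and take its two basis sets in turn. Set against B3LYP-D3(BJ)/def2-SVP, M06-2X/6-311+G(d,p)//B3LYP-D3(BJ)/def2-SVP raises the barrier, counted from the complex of the two partners, by 3.2 kcal/mol; both barriers are in electronic energy in the gas phase. I go on to the remaining level. Set against B3LYP-D3(BJ)/def2-SVP, M06-2X/def2-TZVP//B3LYP-D3(BJ)/def2-SVP raises the barrier, counted from the complex of the two partners, by 4.0 kcal/mol; both barriers are in electronic energy in the gas phase.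

Now I want the barriers themselves, in the same order. For this saddle point I start from an 11.4 kcal/mol barrier at B3LYP-D3(BJ)/def2-SVP in the gas phase, in electronic energy, above the complex of the two partners. Then I write down a 13.3 kcal/mol barrier at B3LYP-D3(BJ)/def2-TZVP//B3LYP-D3(BJ)/def2-SVP in the gas phase, in electronic energy, above the complex of the two partners. Beside it I put a 14.6 kcal/mol barrier at M06-2X/6-311+G(d,p)//B3LYP-D3(BJ)/def2-SVP in the gas phase, in electronic energy, above the complex of the two partners. My row of barriers closes with a 15.4 kcal/mol barrier at M06-2X/def2-TZVP//B3LYP-D3(BJ)/def2-SVP in the gas phase, in electronic energy, above the complex of the two partners.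

One question is left: what separates the two ends of the path? I keep the same order of levels. The step comes out with a -53.8 kcal/mol reaction energy at B3LYP-D3(BJ)/def2-SVP in the gas phase, in electronic energy, between the minima at the two ends of the path. Next I note a -46.8 kcal/mol reaction energy at B3LYP-D3(BJ)/def2-TZVP//B3LYP-D3(BJ)/def2-SVP in the gas phase, in electronic energy, between the minima at the two ends of the path. Then comes a -52.1 kcal/mol reaction energy at M06-2X/6-311+G(d,p)//B3LYP-D3(BJ)/def2-SVP in the gas phase, in electronic energy, between the minima at the two ends of the path. I finish the row with a -51.6 kcal/mol reaction energy at M06-2X/def2-TZVP//B3LYP-D3(BJ)/def2-SVP in the gas phase, in electronic energy, between the minima at the two ends of the path.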